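`C/[CH:1]=[CH:5]/[CH2:6][SiH2:4]c1ccc(F)cc1`

Si4-C1 forms, and Si4-C6 breaks, in the reaction `C/[CH:1]=[CH:5]/[CH2:6][SiH2:4]c1ccc(F)cc1>>C[C@@H:1]([CH:5]=[CH2:6])[SiH2:4]c1ccc(F)cc1`. On the left, the silicon atom Si4 carries two hydrogens, a para-fluorophenyl group and the methylene carbon C6. From C6 the chain runs on to C5 and then to C1, and C1 bears a methyl group. C5 and C1 are joined by a double bond, drawn trans, with one hydrogen on each of the two carbons. On the right, the same atoms are present in a new arrangement: Si4 stands on C1, and C5 and C6 make up a vinyl group. As drawn, from left to right, this step is a 1,3-silyl shift of an allylsilane.

Si4-C1 forms at the carbon that bears the methyl group, and Si4-C6 breaks at the methylene end of the chain. C6-C5 rises to a double bond, and C5-C1 drops to a single bond. These four changes belong to the same step, and C5 stands between the two carbons that exchange the silicon atom. C5 carries one hydrogen and no other group on either side of the arrow. Hydrogen stays in place throughout: C1, C5 and C6 each carry the same number of hydrogens in both structures. Si4 keeps its two hydrogens and its aryl group, and the fluorine atom stands para to silicon on the aryl ring, outside the four labelled atoms.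

The reacting atoms thus differ in what they bear. C1 carries the methyl group and C6 carries only hydrogens besides its neighbours in the chain. The double bond of the reactant has a carbon substituent at each end, and the double bond of the product has one substituent, at C5, with C6 as a bare methylene end. In the product C1 carries four different groups, namely methyl, hydrogen, the silyl group and the vinyl group, and it is drawn as one stereoisomer. Si4 stands on a carbon next to the double bond on both sides of the arrow.

How far a bond has come means the share that it has made of its change in Wiberg bond order between the path's two ends; energies are electronic, at B3LYP-D3(BJ)/def2-SVP, in the gas phase, counted from the minimum at the reactant end of the path. The barrier comes to 48.0 kcal/mol, the reaction energy to +3.3 kcal/mol. The saddle point has Si4-C1 at 2.30 Å (bond order 0.28) and Si4-C6 at 2.34 Å (bond order 0.27). On the mean the two forming and breaking bonds have come 52% of their way at the saddle point; the 45 steps of its class computed alike show a median of 52%, eight of ten between 50% and 54%: this step lies inside that span. Of these steps the half with a reaction energy of +4.2 kcal/mol or under has its saddle points at a median of 51%, the other half at 53%: in this class the bonds have come less far at the saddle points of the less uphill steps; this step is of the less uphill half. From class to class: of the 116 classes computed alike, the third whose median reaction energies are the most downhill (-107.7 kcal/mol to -31.9 kcal/mol) has its classes' saddle points at a median of 27%, the middle third 40%, the third at the uphill end (-6.0 kcal/mol to +37.8 kcal/mol) 51%; this step's class, at +4.2 kcal/mol, is of the last third; for related steps textbooks know this direction, the more downhill the earlier the saddle point, as the Hammond postulate. In 0 of every 100 steps of this step's class the bond that stands in Si4-C1's place is further along at the saddle point than the one in Si4-C6's, in 100 the other way round; in 0 the two are level or no call can be made; in this step Si4-C6 is the further along. In this step's class the bonds have come within 2 points of the class's median in eight of ten or more of the steps: so much to allow for on a next step of the class; less far the less uphill that next step is.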